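`CC[C@@H]1[C@@H](C=O)[C@H:6]2[N:2]=[N:1][C@:7]1(C)[N:3]=[N:5]2`

Two bonds have to break: C7-N3 and N5-C6. In the same step C7-N1 rises to a double bond, C6-N2 rises to a double bond, N2-N1 drops to a single bond, and N3-N5 rises to a triple bond. The reactant is `CC[C@@H]1[C@@H](C=O)[C@H:6]2[N:2]=[N:1][C@:7]1(C)[N:3]=[N:5]2`. C6 and C7 are linked by three bridges: two of two nitrogens each, and one of two carbons, which bear the ethyl and the formyl group. C7 also carries a methyl group. One nitrogen bridge leaves as `N#N`. The ring left behind in `CC[C@H]1C(C)=NN=C[C@@H]1C=O` has six atoms.

Before anyone quotes a barrier for this loss of nitrogen, what has to be known? Which kind of energy is meant, and from which point is it counted? And how far does the figure move when either choice changes?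

To fix the terms: what follows is electronic energy at ωB97M-V/def2-TZVP on geometries from B3LYP-D3(BJ)/def2-SVP in the gas phase wherever nothing else is named, with each barrier counted from the reactant at its lowest located minimum. The calculation finds a barrier of 12.7 kcal/mol in electronic energy above the reactant at its lowest located minimum at ωB97M-V/def2-TZVP//B3LYP-D3(BJ)/def2-SVP in the gas phase for this step.

Does the zero-point motion of the nuclei alter that figure? With that term included, the step has a barrier of 10.9 kcal/mol in electronic energy with zero-point energy above the reactant at its lowest located minimum at ωB97M-V/def2-TZVP//B3LYP-D3(BJ)/def2-SVP in the gas phase. The enthalpy of activation is the difference in enthalpy between the saddle point and the reactant. For this step the calculation arrives at a barrier of 11.1 kcal/mol in enthalpy above the reactant at its lowest located minimum at ωB97M-V/def2-TZVP//B3LYP-D3(BJ)/def2-SVP in the gas phase.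

Free energy is the next kind to ask about. The harmonic treatment yields a barrier of 10.7 kcal/mol in free energy (harmonic, 1 atm) above the reactant at its lowest located minimum at ωB97M-V/def2-TZVP//B3LYP-D3(BJ)/def2-SVP in the gas phase. Does the treatment of the low modes matter? After Grimme, the saddle point carries a barrier of 10.7 kcal/mol in free energy (low modes after Grimme, 1 atm) above the reactant at its lowest located minimum at ωB97M-V/def2-TZVP//B3LYP-D3(BJ)/def2-SVP in the gas phase. And the standard state? Moved to the other standard state, the harmonic figure is a barrier of 10.7 kcal/mol in free energy (harmonic, 1 M) above the reactant at its lowest located minimum at ωB97M-V/def2-TZVP//B3LYP-D3(BJ)/def2-SVP in the gas phase. With both changes in place, the step stands at a barrier of 10.7 kcal/mol in free energy (low modes after Grimme, 1 M) above the reactant at its lowest located minimum at ωB97M-V/def2-TZVP//B3LYP-D3(BJ)/def2-SVP in the gas phase. Counted as a shift, going from electronic energy to free energy (low modes after Grimme, 1 M) at B3LYP-D3(BJ)/def2-SVP in the gas phase lowers the barrier, counted from the reactant at its lowest located minimum, by 2.0 kcal/mol.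

From where, then, is the count taken? The reactant is one molecule, and its lowest minimum is one starting point. The path leading down from the saddle point ends in a minimum of its own, a second starting point. Taken from that second point, the step has a barrier of 12.6 kcal/mol in electronic energy above the minimum at the reactant end of the path at ωB97M-V/def2-TZVP//B3LYP-D3(BJ)/def2-SVP in the gas phase.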